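`CC#[C:3][N:4](C)[C-:2]=[NH2+:5]`

Let us write up the bonds to be made and broken. C2-C3 forms and N4-C3 breaks. The reaction on the board is `CC#[C:3][N:4](C)[C-:2]=[NH2+:5]>>CC#[C:3]/[C:2](=[N:4]/C)[NH2:5]`.

In the reactant `CC#[C:3][N:4](C)[C-:2]=[NH2+:5]`, N4 carries three carbon groups: a methyl group, the alkynyl carbon C3, and C2. As drawn, C2 bears a formal negative charge and is doubly bonded to N5, which bears the formal positive charge and two hydrogens. In the product `CC#[C:3]/[C:2]([NH2:5])=[N:4]/C`, C3 sits on C2, N4 keeps its methyl group, and N5 is a plain amino nitrogen. So the propynyl group moves over from N4 to its neighbour C2. As the group crosses, C2, C3 and N4 make up a three-membered ring, and N5 stands outside that ring.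

What do we want to know? Which of the two bonds to C3 changes ahead of the other? Where on the path does the transition state lie? How high is the barrier? And what is left of the old bond once the energy has passed its top?

Some bookkeeping, so that we all mean the same thing: the charges are IAO charges and the bond orders are of Wiberg's kind, in the IAO basis. Likewise, energies are given in electronic energy at B3LYP-D3(BJ)/def2-SVP in the gas phase, unless something else is named, and a barrier is counted from the minimum at the reactant end of the path.

Now we walk along the path from the reactant end. We stop where C3 is held from both sides, and we look at the two distances within the ring: at 51% of the stretch of the path in which the bonds change the electronic energy at B3LYP-D3(BJ)/def2-SVP in the gas phase is 41.5 kcal/mol above the minimum at the reactant end of the path, with C2-C3 at 1.55 Å (bond order 0.74), N4-C3 at 1.49 Å (0.79). Both partners have a grip on C3 there, so the question of sequence is the one to take up now. In the calculation, along the path C2-C3 changes before N4-C3.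

Next, the top of the path. The computed profile shows that the transition state comes at 58% of the stretch of the path in which the bonds change. For this top we have a barrier of 41.9 kcal/mol in electronic energy above the minimum at the reactant end of the path at B3LYP-D3(BJ)/def2-SVP in the gas phase. A single-point energy on the same geometries yields a barrier of 47.5 kcal/mol in electronic energy above the minimum at the reactant end of the path at ωB97M-V/def2-TZVP//B3LYP-D3(BJ)/def2-SVP in the gas phase.

What remains is the product side. Let us keep an eye on N4 and C3, and on how far the alkynyl carbon has settled on C2. Close to the end of the stretch, at 95% of the stretch of the path in which the bonds change the electronic energy at B3LYP-D3(BJ)/def2-SVP in the gas phase is 27.4 kcal/mol above the minimum at the reactant end of the path, with C2-C3 at 1.42 Å (bond order 1.11), N4-C3 at 1.89 Å (0.23).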